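Notes to self on this one, starting from the drawings. The two partners are acetaldehyde, `C[CH:8]=[O:9]`, and the isopropyl hydroperoxide `C[CH:4]([O:2]O)[CH3:5]`. C8 is the carbonyl carbon: it carries a methyl group, a hydrogen and the doubly bonded O9. In the other partner C4 is a secondary carbon bearing a spectator methyl group, the methyl carbon C5 with its hydrogen H5, and O2. O2 in turn is tied to the terminal hydroxyl oxygen of the peroxide unit. The products are propene, `C[CH:4]=[CH2:5]`, and `C[CH:8]([OH:9])[O:2]O`, in which C8 holds both a hydroxyl group and the hydroperoxy group.

Bookkeeping from the drawings. O2-C8 forms and H5-O9 forms. C5-H5 breaks and C4-O2 breaks. C8-O9 drops to a single bond, and C4-C5 rises to a double bond. The reacting atoms O2, C4, C5, H5, O9 and C8 make a ring of six atoms at the transition state.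

What one would expect from the structures alone, following a blind forecast. The forecaster reasoned that breaking a carbon-oxygen bond and a carbon-hydrogen bond in one event should be costly. It reasoned that the aldehyde carbon should be a poor acceptor (mistakenly, as an aldehyde carbon is a good electrophile) and that O2 should be a reluctant donor, since the terminal peroxide oxygen would pull electrons away from it. The forecaster thought the methyl group on C4 would help only slightly, so the barrier was expected to be large. On timing, the forecaster judged the hydrogen transfer to be the easiest motion, since the carbonyl oxygen should be basic. H5-O9 was therefore expected to change before O2-C8. The saddle point should sit about midway, and the path was expected to show two phases, hydrogen movement and then oxygen migration.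

Now the calculation, walking from the reactant end. Conventions once: what follows is electronic energy at B3LYP-D3(BJ)/def2-SVP in the gas phase wherever nothing else is named, with each barrier counted from the complex of the two partners. Also, the charges are IAO charges and the bond orders are of Wiberg's kind, in the IAO basis.

A point near the start of the stretch is worth a look for where O2 stands relative to C8 and where H5 stands relative to O9: at 26% of the stretch of the path in which the bonds change the electronic energy at B3LYP-D3(BJ)/def2-SVP in the gas phase is 20.3 kcal/mol above the complex of the two partners, with O2-C8 at 2.04 Å (bond order 0.20), H5-O9 at 1.90 Å (0.04), C5-H5 at 1.09 Å (0.91), C4-O2 at 1.50 Å (0.88).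

Next thing to look at is the region of the top, again with all four bonds side by side, paying attention to the hydrogen between C5 and O9: at 74% of that stretch the energy is 52.6 kcal/mol, with O2-C8 at 1.59 Å (bond order 0.70), H5-O9 at 1.34 Å (0.36), C5-H5 at 1.32 Å (0.50), C4-O2 at 2.01 Å (0.33).

On the two bonds to H5, along the path C5-H5 and H5-O9 change together.

Where the top sits: the transition state lies at 73% of the stretch of the path in which the bonds change. The blind forecast that the transition state would be central holds: judged by how far the bond changes have come, the transition state is central.

How high is it? The path's own top corresponds to a 52.8 kcal/mol barrier in electronic energy above the complex of the two partners at B3LYP-D3(BJ)/def2-SVP in the gas phase. A single point on the same geometry yields a 56.4 kcal/mol barrier in electronic energy above the complex of the two partners at ωB97M-V/def2-TZVP//B3LYP-D3(BJ)/def2-SVP in the gas phase. Against the height, the blind forecast of 42.0 kcal/mol for the barrier in electronic energy above the complex of the two partners at B3LYP-D3(BJ)/def2-SVP in the gas phase came out 10.8 kcal/mol too low.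

Now the sequence of the two new bonds. The blind forecast that H5-O9 would change before O2-C8 along the path is one that the numbers lean against: they put O2-C8 ahead, though not by enough on every measure for a firm call.

Finally the overall profile of the bond changes: the forecast that the path would run in two stages does not hold: along the path the bonds change in one stage.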